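Every bond present at the start of these steps is present at the end, and the atoms keep their partners throughout, the start and the end sharing a single drawing. The cases are `[C:5](=[O:3])([c:4]1c2c(cc[cH:7]1)cccc2)[N:1]([CH2:2][c:6]1ccc([N+]([O-])=O)s1)[CH2:8]c1ccc(cc1)Cl`, compound P, and `s1cccc1[CH2:10][N:13]([C:9]([c:14]1cccs1)=[O:11])[CH2:12]c1c(=O)[nH]c2c(c1)cc(cc2)C`, compound Q. The step, each time, is a rotation around the carbon-nitrogen bond of a tertiary amide. In both drawings the axis joins a carbonyl carbon to a nitrogen, the carbonyl carbon carries an aromatic ring carbon, and the nitrogen carries a pair of methylene arms, each ending in a ring. The drawings part at the groups on these atoms. In compound P, C5 holds a naphthalene through C4, a ring carbon beside the ring fusion, with C7 on its other flank. In compound Q, C9 holds a thiophene through C14, the ring carbon bonded to sulfur. The arms of compound P are C2, leading to C6 of a nitrothiophene, and C8, leading to a chlorobenzene ring. The arms of compound Q are C10, leading to a thiophene, and C12, leading to a methyl-bearing quinolinone. Both energies and geometries were produced by a neural network potential named OrbMol v2. Each account follows the path from the first minimum through the transition state to the second minimum. A single way over the top was located in each molecule, and others may exist. Compound P comes first, and the carbonyl oxygen is the reference for its arms. In the first minimum C8 of compound P stands on the side of O3, and in the second minimum C2 does. Barriers count from the starting minimum, in gas-phase electronic energy. The step demands a barrier of 19.9 kcal/mol for compound P. Each barrier comes from one starting conformer only. The end minus the start of compound P is 0.4 kcal/mol, too little to call one the lower. The torsions about the axis come next. The dihedral angle O3-C5-N1-C8 of compound P goes from about 5° in the first minimum to 69° at the transition state and to about 160° in the second minimum. The torsion angle O3-C5-N1-C2 of compound P reads -76° at the saddle, against about 175° in the first minimum and about -5° in the second minimum. At the saddle point C8 and C2 of compound P straddle the carbonyl plane and lean toward O3. The axis bond and the nitrogen then give their readings. At the saddle point C5-N1 of compound P comes to 1.44 Å; it is 1.37 Å in the first minimum and 1.37 Å in the second minimum. The total of the bond angles around N1 of compound P reads about 350° at the saddle point, against 360° in the first minimum and 358° in the second minimum. What do the neighbouring bonds do meanwhile? The group joined through C5-C4 of compound P turns as well: at the saddle point the departure from flat about C5-C4 of compound P comes to about 10°; it is about 85° in the first minimum and about 65° in the second minimum. In the first minimum C5-C4 of compound P is 1.50 Å, at the saddle point 1.49 Å, in the second minimum 1.50 Å. A turn about N1-C2 of compound P comes with the motion: in the first minimum the dihedral angle C5-N1-C2-C6 of compound P is about 130°, at the saddle point 87°, in the second minimum about 90°. The ring carried by C2 is the nitrothiophene. OrbMol v2 stands in for ωB97M-V with def2-TZVPD. Compound Q follows the same order of readings. The side of O11 of compound Q is held by C12 in the first minimum and by C10 in the second minimum. The path here carries a barrier of 14.4 kcal/mol for compound Q. The end of compound Q lies at 0.2 kcal/mol against the start, which counts as level. C9-N13 of compound Q reads 1.43 Å at the saddle, against 1.37 Å in the first minimum and 1.36 Å in the second minimum. C9-C14 of compound Q turns as well on the way. Which barrier stands higher? The barrier of compound P is 5.5 kcal/mol higher than that of compound Q. The comparison sets a naphthalene on the carbonyl carbon against a thiophene, and it also sets a nitrothiophene and a chlorobenzene ring against a thiophene and a quinolinone on the nitrogen. These are different molecules, so a gap in barrier need not come from the axis alone.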